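`CC[O:1][C@:2]1(CN(C)C(C)=O)[N:3]=[N:7]1`

A: Look at the ring carbon C2. It bears the ethoxy group through O1 and also a methylene group, and that methylene leads to a nitrogen carrying a methyl and an acetyl group.

B: And the other two ring atoms?

A: They are N3 and N7, doubly bonded to each other, so C2 sits in a three-membered ring. The whole step reads `CC[O:1][C@:2]1(CN(C)C(C)=O)[N:3]=[N:7]1>>CC[O:1][C:2]CN(C)C(C)=O.[N:3]#[N:7]`.

B: Which bonds go?

A: C2-N3 and C2-N7 break. N3-N7 is drawn double in the ring and triple in the small product, while C2 keeps O1 and the methylene carbon as its neighbours. The step drawn here, read from left to right, is a loss of dinitrogen from a diazirine to a carbene.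

B: Where do the structures come from?

A: The level here is B3LYP-D3(BJ)/def2-SVP in the gas phase and the kind of energy electronic energy, save where another is named; a barrier is measured from the reactant at its lowest located minimum. The saddle point and the minima on both sides were optimised there, and every other level is a single point on those geometries.

B: Two questions, then. How high is the saddle point above the reactant, and how far does that number differ from level to level?

A: On the geometries optimised at B3LYP-D3(BJ)/def2-SVP, the saddle point's and those of the minima on both sides, the barrier in electronic energy above the reactant at its lowest located minimum in the gas phase comes to 26.9 kcal/mol at B3LYP-D3(BJ)/def2-SVP, 24.8 kcal/mol at B3LYP-D3(BJ)/6-31G(d), 32.2 kcal/mol at M06-2X/6-311+G(d,p), 32.6 kcal/mol at PBE0-D3(BJ)/def2-SVP, 30.6 kcal/mol at ωB97X-D/6-311+G(d,p) and 33.8 kcal/mol at ωB97X-D/def2-SVP.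

B: And the energy between the two sides of the step?

A: The calculation gives a reaction energy of 5.9 kcal/mol at B3LYP-D3(BJ)/def2-SVP in the gas phase, in electronic energy, between the separate, relaxed molecules of the two sides. Beside it stands a reaction energy of 5.9 kcal/mol at B3LYP-D3(BJ)/6-31G(d)//B3LYP-D3(BJ)/def2-SVP in the gas phase, in electronic energy, between the separate, relaxed molecules of the two sides.

B: The remaining levels?

A: Next comes a reaction energy of 3.1 kcal/mol at M06-2X/6-311+G(d,p)//B3LYP-D3(BJ)/def2-SVP in the gas phase, in electronic energy, between the separate, relaxed molecules of the two sides, and then a reaction energy of 14.8 kcal/mol at PBE0-D3(BJ)/def2-SVP//B3LYP-D3(BJ)/def2-SVP in the gas phase, in electronic energy, between the separate, relaxed molecules of the two sides. The final pair is a reaction energy of 3.2 kcal/mol at ωB97X-D/6-311+G(d,p)//B3LYP-D3(BJ)/def2-SVP in the gas phase, in electronic energy, between the separate, relaxed molecules of the two sides and a reaction energy of 9.7 kcal/mol at ωB97X-D/def2-SVP//B3LYP-D3(BJ)/def2-SVP in the gas phase, in electronic energy, between the separate, relaxed molecules of the two sides.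

B: Now set each single-point barrier against the geometry's own level, in that same sequence.

A: For the first, with B3LYP-D3(BJ)/def2-SVP as the reference, B3LYP-D3(BJ)/6-31G(d)//B3LYP-D3(BJ)/def2-SVP gives a barrier, counted from the reactant at its lowest located minimum, that is 2.1 kcal/mol lower, in electronic energy in the gas phase.

B: The second?

A: Here, with B3LYP-D3(BJ)/def2-SVP as the reference, M06-2X/6-311+G(d,p)//B3LYP-D3(BJ)/def2-SVP gives a barrier, counted from the reactant at its lowest located minimum, that is 5.3 kcal/mol higher, in electronic energy in the gas phase.

B: And the third?

A: For that one, with B3LYP-D3(BJ)/def2-SVP as the reference, PBE0-D3(BJ)/def2-SVP//B3LYP-D3(BJ)/def2-SVP gives a barrier, counted from the reactant at its lowest located minimum, that is 5.7 kcal/mol higher, in electronic energy in the gas phase.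

B: Two remain.

A: For the fourth, with B3LYP-D3(BJ)/def2-SVP as the reference, ωB97X-D/6-311+G(d,p)//B3LYP-D3(BJ)/def2-SVP gives a barrier, counted from the reactant at its lowest located minimum, that is 3.7 kcal/mol higher, in electronic energy in the gas phase. For the fifth, with B3LYP-D3(BJ)/def2-SVP as the reference, ωB97X-D/def2-SVP//B3LYP-D3(BJ)/def2-SVP gives a barrier, counted from the reactant at its lowest located minimum, that is 6.9 kcal/mol higher, in electronic energy in the gas phase.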